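At the reactant end of the path stand two molecules, the alcohol `COC[CH2:6][OH:8]` and the imine `C/[N:3]=[CH:2]/c1cccnc1`. In the alcohol, C6 carries O8, which bears H8, and C6 also bears H6; a methoxy group sits on the carbon next to C6. In the imine, C2 and N3 are joined by a double bond, N3 carries a methyl group and C2 carries a pyridine ring. The reaction as drawn, with labels on the reacting atoms, is `COC[CH2:6][OH:8].C/[N:3]=[CH:2]/c1cccnc1>>COC[CH:6]=[O:8].C[NH:3][CH2:2]c1cccnc1`. On the right stand the aldehyde `COCC=O` and the amine `CNCc1cccnc1`.

The step drawn here, read from left to right, is an uncatalysed transfer of two hydrogens from an alcohol to an imine.

Two bonds form, H6-C2 and H8-N3, and two break, H6-C6 and O8-H8. H6 passes from C6 to C2, and H8 passes from O8 to N3. In the drawing, C6-O8 rises to a double bond and C2-N3 drops to a single bond. The methoxy group, the methyl group and the pyridine ring stay as drawn.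

For the energies that follow, the level is B3LYP-D3(BJ)/def2-SVP in the gas phase, the energies are given in electronic energy and a barrier is counted from the complex of the two partners, unless something else is named. For the bonds, by bond order is meant the Wiberg bond order in the IAO basis. The atoms to look at are H8, bound to O8 in the drawing, and H6, bound to C6. Once 5% of the stretch of the path in which the bonds change lies behind, the electronic energy at B3LYP-D3(BJ)/def2-SVP in the gas phase has come to 17.0 kcal/mol above the complex of the two partners; H6-C2 measures 1.86 Å (bond order 0.06), H8-N3 measures 1.58 Å (0.17), H6-C6 measures 1.10 Å (0.88), O8-H8 measures 1.00 Å (0.71).

Where along the path does the transition state lie? The transition state lies at 46% of the stretch of the path in which the bonds change.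

How high does it stand? The calculation gives a barrier that comes to 33.0 kcal/mol above the complex of the two partners, in electronic energy at B3LYP-D3(BJ)/def2-SVP in the gas phase. A further calculation gives a barrier that comes to 37.8 kcal/mol above the complex of the two partners, in electronic energy at ωB97M-V/def2-TZVP//B3LYP-D3(BJ)/def2-SVP in the gas phase.

How far have the four bonds come at the transition state? At the transition state the four forming and breaking bonds stand, on average, at 54% of their change in bond order; under 40% counts as early and over 60% as late, so it is central; the per cent of the stretch measures something else, the place on the way.

Which of the bonds have gone further there? At the transition state, H6-C2 is less advanced than H8-N3, and O8-H8 is further along than H6-C6 at the transition state. At the transition state, H6-C6 and H6-C2 are about equally far along, and at the transition state, O8-H8 and H8-N3 are about equally far along.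

Do the four bonds change together, or one after the other? Along the path H8-N3 changes before H6-C2, and along the path H8-N3 changes before H6-C6. Along the path O8-H8 changes before H6-C6. For H8, H8-N3 reaches half of its change at 35% of the stretch of the path in which the bonds change, and O8-H8 reaches half of its change at 35% of that stretch. For H6, H6-C2 reaches half of its change at 54% of that stretch, and H6-C6 reaches half of its change at 52% of that stretch. Along the path the bonds change in one stage.

Beyond the transition state, H6 and H8 are the atoms to look at. Once 77% of the stretch of the path in which the bonds change lies behind, the electronic energy at B3LYP-D3(BJ)/def2-SVP in the gas phase has come to 20.2 kcal/mol above the complex of the two partners; H6-C2 measures 1.15 Å (bond order 0.78), H8-N3 measures 1.02 Å (0.82), H6-C6 measures 1.72 Å (0.12), O8-H8 measures 1.68 Å (0.08). The path goes on beyond the point at 77% of that stretch: the energy there is still 16.6 kcal/mol above the minimum at the product end of the path. The step as drawn has a 3.6 kcal/mol reaction energy between the minima at the two ends of the path, in electronic energy at B3LYP-D3(BJ)/def2-SVP in the gas phase.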